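`Fc1cccc([C:4]#[N+:2][O-:5])c1.C[C:8]#[C:9]Br>>C[c:8]1[o:5][n:2][c:4](-c2cccc(F)c2)[c:9]1Br`

`Fc1cccc([C:4]#[N+:2][O-:5])c1.C[C:8]#[C:9]CO>>C[c:8]1[o:5][n:2][c:4](-c2cccc(F)c2)[c:9]1CO`

One class holds both reactions shown: taken from left to right as drawn, either one is a 1,3-dipolar cycloaddition of a nitrile oxide to an alkyne.

The bromo member and the hydroxymethyl member have one and the same nitrile oxide on the left-hand side: a benzene ring with fluorine in the meta position, joined to the chain C4, N2, O5. C4 and N2 share a triple bond, N2 carries a positive charge and O5 a negative one. Beside it stands an alkyne in each case, with its triple bond between C8 and C9 and a methyl group on C8. In the bromo member C9 carries a bromine atom; in the hydroxymethyl member it carries a hydroxymethyl group. The right-hand side is one molecule in each case, built around a five-membered ring that runs O5, N2, C4, C9, C8 and back to O5. That side has two bonds the left-hand side lacks: C4-C9 and O5-C8. Gone are the triple bonds C4-N2 and C9-C8; each of these atom pairs remains joined, now as a bond of the ring. The two formal charges are gone as well. The one group that changes from member to member, bromo or hydroxymethyl, sits on C9 on both sides. C9 is an atom whose bonds change: it is one end of the new C4-C9 bond. The group therefore stands directly on such an atom.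

Right-hand side less left-hand side, taken between the separate, relaxed molecules of the two sides: that is either member's reaction energy; structures are not part of the comparison: reactants and products are those of B3LYP-D3(BJ)/def2-SVP, and so are the harmonic frequencies; the reaction energies compared come from the single level B3LYP-D3(BJ)/def2-SVP, for the gas phase; a difference of 1.0 kcal/mol or less is too close to call; above that, the lower reaction energy is the more negative or less positive one; the conditions behind a free energy are an ideal gas at 1 atm for each molecule, and 298.15 K; a product that is one molecule has less free motion than the two reactants had, and only the free energy counts that loss of entropy.

In electronic energy the bromo member shows a reaction energy of -83.4 kcal/mol, the hydroxymethyl member one of -83.3 kcal/mol; with a difference of 0.1 kcal/mol no lower member is named.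

In free energy the reaction energy of the bromo member is -66.5 kcal/mol and that of the hydroxymethyl member -63.3 kcal/mol; the difference comes to 3.2 kcal/mol, and the lower value belongs to the bromo member.

Subtracting the bromo member's reaction energy from the hydroxymethyl member's gives the energy of a formal exchange: the hydroxymethyl member's reaction forwards, the bromo member's backwards.

On going from electronic energy to free energy the reaction energy of the bromo member shifts by +16.9 kcal/mol, the one of the hydroxymethyl member by +20.0 kcal/mol; the difference between the two changes by 3.1 kcal/mol, from +0.1 kcal/mol to +3.2 kcal/mol.

For 245 counted pairs from 172 reactions of the class, 0.7 kcal/mol is the median size of a difference's change, 17.8 kcal/mol that of a reaction energy's shift; in eight pairs out of ten the change is 1.3 kcal/mol or less; a lower member can be named in electronic energy in 156 pairs: in free energy the same member is lower in 143, the other in none, and the call is too close in 13; this pair is one of the pairs counted for the class.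

For a pair of the class that was not counted, estimate the difference in free energy by the one in electronic energy; eight times out of ten the two lie within 1.3 kcal/mol; of the 156 ranked pairs the ranking survives in 143; single reaction energies are shifted at least twice as much, 17.8 kcal/mol against 0.7 kcal/mol in the median; whether the harmonic treatment is right in itself, these counts do not say.

This pair's own difference changes by 3.1 kcal/mol between the two settings, outside the rule's 1.3 kcal/mol; the call is too close in electronic energy; in free energy the lower reaction energy belongs to the bromo member.

How often such an estimate holds was counted on some computed cases of the class; for further cases it may hold less often.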